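The groups at the reacting atoms can be read straight from the drawing, `CN(C)C(=O)[C@@H:2]([CH3:3])[N+:1](C)(C)[O-:7]>>CN(C)C(=O)[CH:2]=[CH2:3].C[N:1](C)[OH:7]`: C2 carries a dimethylamide group and one hydrogen, the methyl carbon C3 stands next to it, and N1, bonded to C2, carries two methyl groups and O7.

The step drawn here, read from left to right, is a Cope elimination.

The reactant `[CH3:3][C@H:2](C(=O)N(C)C)[N+:1](C)(C)[O-:7]` is a single neutral molecule, an amine oxide, with its two formal charges on neighbouring atoms: positive on N1 and negative on O7. C2 is a stereocentre as drawn, and H3 is one of the three hydrogens on C3. The product side holds two molecules, and both are free of formal charges. One is `[CH2:3]=[CH:2]C(=O)N(C)C`, the dimethylamide of acrylic acid, in which C3 is a methylene end and C2 is a stereocentre no longer. The other is `C[N:1](C)[OH:7]`, dimethylhydroxylamine, in which O7 carries the former H3. The one new bond is H3-O7, and H3 passes from C3 to O7. Two bonds are gone, H3-C3 and C2-N1. C3-C2 rises to a double bond.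

The comparison is of electronic energies in the gas phase; reaction energies are differences between the separate, relaxed molecules of the two sides; only the level of the energy changes: the geometries are those of B3LYP-D3(BJ)/def2-SVP. The reaction energy of this step is 10.6 kcal/mol at B3LYP-D3(BJ)/def2-SVP, 6.3 kcal/mol at B3LYP-D3(BJ)/def2-TZVP, a shift of -4.3 kcal/mol. Within the class, over 61 counted steps, the shift has a median of -3.0 kcal/mol, eight of ten from -4.3 kcal/mol to -2.0 kcal/mol; this step, one of those counted, lies at the lower end of that span. With a further step of this class in hand, its reaction energy at B3LYP-D3(BJ)/def2-SVP less 3.0 kcal/mol stands for the one at B3LYP-D3(BJ)/def2-TZVP; the margin is 1.3 kcal/mol (how far the span above reaches from its median); that margin is on the change of level alone. On this step: 10.6 kcal/mol less 3.0 kcal/mol gives 7.6 kcal/mol; at B3LYP-D3(BJ)/def2-TZVP the calculation gives 6.3 kcal/mol, 1.3 kcal/mol away, inside the margin.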